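Student: Which bonds have to be made and broken in `CC(C)[C:7](=[CH2:3])[N-:8][N+:2]#[C:1]c1ccccc1>>CC(C)[C:7]1=[N:8][N:2]=[C:1](c2ccccc2)[CH2:3]1`, and how high is the barrier?

Tutor: One bond has to be made, C1-C3, and every other change is a change of bond order among C1, N2, N8, C7 and C3. As drawn, from left to right, this step is a 1,5-electrocyclisation of an N-vinyl nitrile imine. Let us read the reactant along its chain, one atom at a time. C3 is a terminal methylene carbon, joined by a double bond to C7. C7 carries an isopropyl group and is joined by a single bond to N8. N8 bears a formal negative charge, and its neighbour N2 bears a formal positive charge. N2 is joined by a triple bond to C1, and C1 carries a phenyl group. So C3, C7, N8, N2 and C1 make up an open chain of five atoms, with C3 at one end and C1 at the other. Both ends belong to the same molecule, so the new bond joins that molecule to itself, and reactant and product have the same atoms. Now take the changes in turn. C7-C3 drops to a single bond, and N8-C7 rises to a double bond. C1-N2 is drawn triple in the reactant and double in the product, while N8-N2 is drawn single on both sides. What is new in the product is a five-membered ring closed by C1-C3, with two carbon-nitrogen double bonds and no formal charge left. C3 keeps its two hydrogens and now stands in the ring between C1 and C7. Counted from the reactant at its lowest located minimum: electronic energies, gas phase, geometries from B3LYP-D3(BJ)/def2-SVP throughout. This step's barrier is 17.2 kcal/mol at B3LYP-D3(BJ)/def2-SVP and 13.5 kcal/mol at ωB97M-V/def2-TZVP: it moves by -3.7 kcal/mol. The class's own record, 100 steps computed alike: a median move of -3.4 kcal/mol, eight of ten from -4.6 kcal/mol to -2.9 kcal/mol: this step lies inside that span. A next step of this class computed alike: its barrier at B3LYP-D3(BJ)/def2-SVP plus the class's median, give or take 1.2 kcal/mol, is what to expect at ωB97M-V/def2-TZVP: it held in eight of ten or more of these steps. On this step itself 17.2 kcal/mol with the median added gives 13.8 kcal/mol, 0.3 kcal/mol from the 13.5 kcal/mol at ωB97M-V/def2-TZVP: within that allowance; taken as it is, the barrier at B3LYP-D3(BJ)/def2-SVP misses that at ωB97M-V/def2-TZVP by 3.7 kcal/mol; this step is one of the 100 steps counted.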